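The bonds to be made in `C1CC1[N+:7](=[CH2:6])[O-:4].COC[C:8]#[CH:3]>>COC[C:8]1=[CH:3][CH2:6][N:7](C2CC2)[O:4]1` are C6-C3 and O4-C8, and no bond is drawn as broken outright. The left-hand partner is a nitrone: C6 is a methylene carbon doubly bonded to N7, N7 carries a cyclopropyl group and a formal positive charge, and O4 is singly bonded to N7 and carries a formal negative charge. The right-hand partner is an alkyne with a terminal carbon C3, which bears one hydrogen, and an internal carbon C8, which bears a methoxymethyl group. The nitrone supplies the three atoms C6, N7 and O4, and the alkyne supplies the two atoms C3 and C8. As drawn, the methylene carbon C6 joins the terminal carbon C3, and the oxygen O4 joins the substituted carbon C8. C6-N7 drops to a single bond, and C3-C8 drops to a double bond. N7-O4 is drawn single on both sides of the arrow. The product has a ring of five atoms, running O4, N7, C6, C3, C8 and back to O4. Its one double bond is C3-C8, C6 is a methylene group between C3 and N7, C8 bears O4 and the methoxymethyl group, and N7 bears the cyclopropyl group and no formal charge. The cyclopropyl ring and the methoxymethyl chain change none of their bonds. The step is a cycloaddition: both new bonds belong to the same step, and at its saddle point the reacting atoms form a ring of five atoms.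

Each number in a solvent rests on single points at the gas-phase geometries, in electronic energy at B3LYP-D3(BJ)/def2-SVP, and is set against the gas phase; the barrier is counted from the complex of the two partners; up to 0.5 kcal/mol counts as about the same. The calculation gives this cycloaddition a barrier of 12.9 kcal/mol in the gas phase. For acetonitrile, the conductor-like model raises the barrier by 1.2 kcal/mol; SMD raises it by 1.0 kcal/mol. For toluene, the conductor-like model raises the barrier by 0.7 kcal/mol; SMD raises it by 0.5 kcal/mol: the second counts as about the same as in the gas phase. Between the two solvents in the conductor-like model the barrier differs by 0.5 kcal/mol, which counts as about the same. The charges are IAO charges. The labelled atoms are, as drawn, C6, N7 and O4 of the nitrone and C3 and C8 of the alkyne; at them C6-C3 and O4-C8 form, C6-N7 drops to a single bond, C3-C8 drops to a double bond, and N7-O4 is drawn single on both sides. Signs aside, the labelled atoms bear 0.27 e less charge at the transition state than at the reactant end of the path. Take 100 steps computed alike whose labelled atoms bear over 0.10 e less charge, signs aside, at the transition state: acetonitrile in the conductor-like model lowers the barrier in 31 of them, leaves it about the same in 35 and raises it in 34; this step is among the 34 with the higher barrier; in SMD acetonitrile raises this step's barrier.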